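Take the reaction as drawn: `C[C:1](=[CH2:3])[O:2][CH2:4][C:6]#[C:8]c1ccc(Br)cc1>>C[C:1]([CH2:3][C:8](c1ccc(Br)cc1)=[C:6]=[CH2:4])=[O:2]`. What sits on the reacting atoms? C1 carries a methyl group and O2, and its double bond runs to C3, a methylene end. O2 is tied to the methylene carbon C4, C4 is tied to the alkyne carbon C6, and the other alkyne carbon, C8, bears a bromophenyl ring. The drawing has C3-C8 form and O2-C4 break. C1-O2 rises to a double bond, C4-C6 rises to a double bond, C6-C8 drops to a double bond, and C3-C1 drops to a single bond. As drawn, from left to right, this step is a propargyl Claisen-type [3,3]-sigmatropic rearrangement to an allene. At the transition state the reacting atoms form a ring of six atoms.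

What could be said before any energy is known? The forecaster reasoned that bending the alkyne out of linearity would raise the barrier a little. It judged that conjugation of the aryl ring on C8 would offset part of that cost. The forecaster reasoned that the cost of making an allene from an alkyne would cut the energy released, and that the conjugated allene and the methyl ketone would restore part of it.

Before trusting any number, one has to know what it counts. Energies are given in electronic energy at ωB97M-V/def2-TZVP//B3LYP-D3(BJ)/def2-SVP in the gas phase and a barrier is counted from the reactant at its lowest located minimum, unless something else is named. How high is the saddle point in bare electronic energy? The calculation finds a 32.8 kcal/mol barrier at ωB97M-V/def2-TZVP//B3LYP-D3(BJ)/def2-SVP in the gas phase, in electronic energy, above the reactant at its lowest located minimum. The blind forecast of 31.0 kcal/mol for the barrier in electronic energy above the reactant at its lowest located minimum at ωB97M-V/def2-TZVP//B3LYP-D3(BJ)/def2-SVP in the gas phase came out 1.8 kcal/mol too low, which counts as a hit.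

Does that figure survive once vibrations enter? With zero-point energy the climb comes to a 31.0 kcal/mol barrier at ωB97M-V/def2-TZVP//B3LYP-D3(BJ)/def2-SVP in the gas phase, in electronic energy with zero-point energy, above the reactant at its lowest located minimum. In enthalpy the figure is a 30.7 kcal/mol barrier at ωB97M-V/def2-TZVP//B3LYP-D3(BJ)/def2-SVP in the gas phase, in enthalpy, above the reactant at its lowest located minimum. Free energy is the next question, and the harmonic treatment has a 32.8 kcal/mol barrier at ωB97M-V/def2-TZVP//B3LYP-D3(BJ)/def2-SVP in the gas phase, in free energy (harmonic, 1 atm), above the reactant at its lowest located minimum. The treatment of low modes after Grimme gives each vibration an entropy between that of a harmonic oscillator and that of a free rotor, the softer the vibration the closer to the rotor, and it leaves zero-point energy and enthalpy harmonic. With that treatment the saddle point stands at a 31.9 kcal/mol barrier at ωB97M-V/def2-TZVP//B3LYP-D3(BJ)/def2-SVP in the gas phase, in free energy (low modes after Grimme, 1 atm), above the reactant at its lowest located minimum. Does the standard state matter? Harmonic free energy at the other standard state gives a 32.8 kcal/mol barrier at ωB97M-V/def2-TZVP//B3LYP-D3(BJ)/def2-SVP in the gas phase, in free energy (harmonic, 1 M), above the reactant at its lowest located minimum. Low modes after Grimme at that standard state give a 31.9 kcal/mol barrier at ωB97M-V/def2-TZVP//B3LYP-D3(BJ)/def2-SVP in the gas phase, in free energy (low modes after Grimme, 1 M), above the reactant at its lowest located minimum.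

From where is the climb counted? The minimum at the reactant end of the path is a starting point of its own, and from it the calculation has a 29.9 kcal/mol barrier at ωB97M-V/def2-TZVP//B3LYP-D3(BJ)/def2-SVP in the gas phase, in electronic energy, above the minimum at the reactant end of the path.

Where does the step lead? The path has a reaction energy of -24.4 kcal/mol at ωB97M-V/def2-TZVP//B3LYP-D3(BJ)/def2-SVP in the gas phase, in electronic energy, between the minima at the two ends of the path. The same path carries a reaction energy of -24.6 kcal/mol at B3LYP-D3(BJ)/def2-SVP in the gas phase, in electronic energy, between the minima at the two ends of the path. The step also comes to a reaction energy of -23.5 kcal/mol at ωB97M-V/def2-TZVP//B3LYP-D3(BJ)/def2-SVP in the gas phase, in electronic energy, between the reactant and the product, each at its lowest located minimum. The blind forecast of -9.0 kcal/mol for the reaction energy in electronic energy between the reactant and the product, each at its lowest located minimum at ωB97M-V/def2-TZVP//B3LYP-D3(BJ)/def2-SVP in the gas phase came out 14.5 kcal/mol too high.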